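Acetoxymethyl member: `CC(=O)OC[C:1](=[O:6])[CH:5]=[C:7]=[O:3].[CH:10]#[CH:2]>>CC(=O)OC[c:1]1[o:6][cH:10][cH:2][c:7](=[O:3])[cH:5]1`

Trifluoromethyl member: `FC(F)(F)[C:1]([CH:5]=[C:7]=[O:3])=[O:6].[CH:10]#[CH:2]>>FC(F)(F)[c:1]1[cH:5][c:7](=[O:3])[cH:2][cH:10][o:6]1`

The two reactions shown share their class: either one, taken from left to right as drawn, is a [4+2] cycloaddition of an alpha-oxoketene with an alkyne to a 4H-pyran-4-one.

Same in both: the left-hand side holds two molecules, the alkyne with its triple bond C10-C2 and the alpha-oxoketene, where C7 carries O3 and is double-bonded to C5, and C5 is singly bonded to C1, the carbonyl carbon bearing O6. The right-hand side holds one molecule, a six-membered ring of O6, C10, C2, C7, C5 and C1, with O3 on C7 outside the ring. Two bonds are new on the right: O6-C10 forms and C7-C2 forms, and these two close the ring. No bond is gone outright. C1-C5 rises to a double bond, O6-C1 drops to a single bond, and C5-C7 drops to a single bond; C10-C2 is triple on the left and double on the right. One group is changed, the one on C1: acetoxymethyl in the acetoxymethyl member, trifluoromethyl in the trifluoromethyl member. It stands on C1 on both sides, so it sits directly on an atom whose bonds O6-C1 and C1-C5 change, next to O6 and C5, and further off from C7-C2.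

For both members the reaction energy is taken between the separate, relaxed molecules of the two sides, right-hand side less left-hand side; at neither level is a structure relaxed again: reactants and products stand as optimised at B3LYP-D3(BJ)/def2-SVP; two reaction energies within 1.0 kcal/mol of each other are too close to call; otherwise the more negative one is named as the lower; what is compared throughout is the electronic reaction energy in the gas phase.

The acetoxymethyl member's reaction energy at B3LYP-D3(BJ)/def2-SVP amounts to -61.4 kcal/mol, the trifluoromethyl member's to -64.3 kcal/mol: a difference of 2.9 kcal/mol, and the trifluoromethyl member lies lower.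

At ωB97M-V/def2-TZVP the reaction energy of the acetoxymethyl member is -56.4 kcal/mol and that of the trifluoromethyl member -57.6 kcal/mol; the two differ by 1.2 kcal/mol, with the trifluoromethyl member the lower.

Subtracting the acetoxymethyl member's reaction energy from the trifluoromethyl member's gives the energy of a formal exchange: the trifluoromethyl member's reaction forwards, the acetoxymethyl member's backwards.

The shifts from B3LYP-D3(BJ)/def2-SVP to ωB97M-V/def2-TZVP are +5.0 kcal/mol (the acetoxymethyl member) and +6.7 kcal/mol (the trifluoromethyl member): the difference goes from -2.9 kcal/mol to -1.2 kcal/mol, a change of 1.7 kcal/mol.

For this class the count runs over 333 pairs, which draw on 229 reactions: this change of level shifts a reaction energy by 6.0 kcal/mol and the difference within a pair by 0.6 kcal/mol, median sizes; in eight pairs out of ten the difference changes by at most 1.4 kcal/mol; a lower member is named at B3LYP-D3(BJ)/def2-SVP in 217 pairs; at ωB97M-V/def2-TZVP that member stays lower in 194, gives way in none, and the call is too close in 23; this pair is part of that count.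

For a pair of the class that was not counted, the difference at B3LYP-D3(BJ)/def2-SVP is kept as the estimate at ωB97M-V/def2-TZVP, with 1.4 kcal/mol either way covering eight cases out of ten; in 194 of the 217 ranked pairs the lower member stays the same; one reaction energy alone shifts by 6.0 kcal/mol in the median, at least double the 0.6 kcal/mol of a difference; the 1.4 kcal/mol reflects how the differences scatter, not how accurate either level is.

Held against that rule, this pair's difference changes by 1.7 kcal/mol, outside the rule's 1.4 kcal/mol; and the trifluoromethyl member keeps the lower reaction energy from B3LYP-D3(BJ)/def2-SVP to ωB97M-V/def2-TZVP.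

How often such an estimate holds was counted on some computed cases of the class; for further cases it may hold less often.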